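`O=C1CC[N+:7](=[CH2:1])[N-:5]1.CN(C)C(=O)[CH:6]=[CH2:4]>>CN(C)C(=O)[C@@H:6]1[CH2:1][N:7]2CCC(=O)[N:5]2[CH2:4]1`

`O=C1CC[N+:7](=[CH2:1])[N-:5]1.CC(=O)N(C)[CH:6]=[CH2:4]>>CC(=O)N(C)[C@@H:6]1[CH2:1][N:7]2CCC(=O)[N:5]2[CH2:4]1`

Each of the two reactions drawn here, read from left to right, is a 1,3-dipolar cycloaddition of an azomethine imine to an alkene.

The dimethylcarbamoyl member and the acetyl(methyl)amino member share one azomethine imine, a five-membered ring of two adjacent nitrogens, two methylene carbons and a carbonyl carbon. Its ring nitrogen N7 bears the positive charge and a double bond to the exocyclic methylene carbon C1, while N5 bears the negative charge and is bonded to the carbonyl carbon. Each partner is a terminal alkene with a methylene end C4 and a monosubstituted carbon C6. In both reactions two bonds form, C1-C6 and N5-C4, and no bond breaks; C1-N7 drops to a single bond, and C6-C4 drops to a single bond. The one group that is changed sits on C6, an atom that gains a bond. In the dimethylcarbamoyl member it is attached through its carbonyl carbon, which also carries a dimethylamino nitrogen. In the acetyl(methyl)amino member it is attached through its nitrogen, which also carries a methyl group and an acetyl group. The products are neutral bicycles in which two five-membered rings share the nitrogen-nitrogen bond. The changed group stands on the new ring at C6.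

The kind of energy and the medium stay the same throughout: electronic energy, in the gas phase; both levels use one set of geometries, optimised at B3LYP-D3(BJ)/def2-SVP; the two barriers have the same kind of zero: the separated molecules; two barriers that lie 1.0 kcal/mol or less apart count as too close to call. At M06-2X/def2-TZVP the calculation gives 3.8 kcal/mol for the dimethylcarbamoyl member and 15.2 kcal/mol for the acetyl(methyl)amino member; the dimethylcarbamoyl member's is the lower by 11.4 kcal/mol. The barriers at ωB97M-V/def2-TZVP are 2.8 kcal/mol for the dimethylcarbamoyl member and 13.8 kcal/mol for the acetyl(methyl)amino member; the gap is 11.0 kcal/mol, and the lower barrier is the dimethylcarbamoyl member's. With the change of level the dimethylcarbamoyl member's barrier moves by -1.0 kcal/mol and the acetyl(methyl)amino member's by -1.4 kcal/mol; taken as the acetyl(methyl)amino member's barrier less the dimethylcarbamoyl member's, the gap is +11.4 kcal/mol at M06-2X/def2-TZVP and +11.0 kcal/mol at ωB97M-V/def2-TZVP, a move of 0.4 kcal/mol. Over 242 counted pairs, made of 267 reactions of this class, barriers move by 0.7 kcal/mol in the median, gaps by 0.2 kcal/mol, each taken without its sign; in eight of ten pairs the gap moves by 0.4 kcal/mol at most; of the 189 pairs whose gap is called at M06-2X/def2-TZVP, the order at ωB97M-V/def2-TZVP is the same in 182, the reverse in none and too close to call in 7; the class's count takes in this pair too. As for a further pair of this class, the gap at ωB97M-V/def2-TZVP is estimated as the gap at M06-2X/def2-TZVP, plus or minus 0.4 kcal/mol in eight cases of ten; against a gap's 0.2 kcal/mol, a barrier's own median move is 0.7 kcal/mol: twice as much or more; these numbers leave aside how near either level comes to the truth. With 0.4 kcal/mol, the move of this pair's gap lies within the allowance of 0.4 kcal/mol; the dimethylcarbamoyl member has the lower barrier at M06-2X/def2-TZVP and at ωB97M-V/def2-TZVP alike: the order holds.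

How often such an estimate holds was counted on some computed cases of the class; for further cases it may hold less often.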